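How high is the barrier of this step, and how far does the number differ from one level of theory to another?

Let us begin with the bonds that have to be made and broken in `C/[CH:1]=[CH:6]\OC(F)(F)F.Fc1cc(F)cc([C:3](=[O:5])[O:4][OH:9])c1>>C[C@@H:1]1[C@H:6](OC(F)(F)F)[O:9]1.Fc1cc(F)cc([C:3]([OH:5])=[O:4])c1`. Three bonds form: C1-O9 and C6-O9 close a three-membered ring, and H9-O5 puts the hydrogen on the carbonyl oxygen of the acid. Two bonds break: O9-O4 and O9-H9. In the same step C1-C6 drops to a single bond, C3-O5 drops to a single bond and O4-C3 rises to a double bond.

As drawn, from left to right, this step is an epoxidation of an alkene by a peracid (the Prilezhaev reaction).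

The saddle point and the minima on both sides were optimised at B3LYP-D3(BJ)/def2-SVP in the gas phase, and every other level here is a single point on those geometries. Two questions are open for each level. How high is the saddle point above the starting molecules? How much energy lies between the two sides of the step?

Barriers are counted from the separated molecules; unless something else is named they are given in electronic energy, in the gas phase, at B3LYP-D3(BJ)/def2-SVP. On that footing the calculation gives the step an 11.1 kcal/mol barrier in electronic energy above the separated molecules at B3LYP-D3(BJ)/def2-SVP in the gas phase. For the whole step it finds a reaction energy of -52.4 kcal/mol in electronic energy between the separate, relaxed molecules of the two sides at B3LYP-D3(BJ)/def2-SVP in the gas phase.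

Now the single points, one at a time. The first keeps the basis set of the optimisation, and there the step has a 15.1 kcal/mol barrier in electronic energy above the separated molecules at B3LYP/def2-SVP//B3LYP-D3(BJ)/def2-SVP in the gas phase, along with a reaction energy of -52.4 kcal/mol in electronic energy between the separate, relaxed molecules of the two sides at B3LYP/def2-SVP//B3LYP-D3(BJ)/def2-SVP in the gas phase. How far is that barrier from our starting figure? Going from B3LYP-D3(BJ)/def2-SVP to B3LYP/def2-SVP//B3LYP-D3(BJ)/def2-SVP, in electronic energy in the gas phase, raises the barrier, counted from the separated molecules, by 4.0 kcal/mol.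

The next single point swaps that basis set for another one, and the step carries a 13.4 kcal/mol barrier in electronic energy above the separated molecules at B3LYP/6-31G(d)//B3LYP-D3(BJ)/def2-SVP in the gas phase, along with a reaction energy of -50.6 kcal/mol in electronic energy between the separate, relaxed molecules of the two sides at B3LYP/6-31G(d)//B3LYP-D3(BJ)/def2-SVP in the gas phase. And the distance from the starting figure this time? Going from B3LYP-D3(BJ)/def2-SVP to B3LYP/6-31G(d)//B3LYP-D3(BJ)/def2-SVP, in electronic energy in the gas phase, raises the barrier, counted from the separated molecules, by 2.3 kcal/mol.

Then we return to the functional of the optimisation and change only the basis set, which gives a 12.6 kcal/mol barrier in electronic energy above the separated molecules at B3LYP-D3(BJ)/def2-TZVP//B3LYP-D3(BJ)/def2-SVP in the gas phase and a reaction energy of -49.5 kcal/mol in electronic energy between the separate, relaxed molecules of the two sides at B3LYP-D3(BJ)/def2-TZVP//B3LYP-D3(BJ)/def2-SVP in the gas phase. What is the shift here? Going from B3LYP-D3(BJ)/def2-SVP to B3LYP-D3(BJ)/def2-TZVP//B3LYP-D3(BJ)/def2-SVP, in electronic energy in the gas phase, raises the barrier, counted from the separated molecules, by 1.5 kcal/mol.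

Now the functional changes while the basis set of the optimisation stays, and the step has a 14.5 kcal/mol barrier in electronic energy above the separated molecules at PBE0-D3(BJ)/def2-SVP//B3LYP-D3(BJ)/def2-SVP in the gas phase, along with a reaction energy of -57.7 kcal/mol in electronic energy between the separate, relaxed molecules of the two sides at PBE0-D3(BJ)/def2-SVP//B3LYP-D3(BJ)/def2-SVP in the gas phase. Again we ask for the shift. Going from B3LYP-D3(BJ)/def2-SVP to PBE0-D3(BJ)/def2-SVP//B3LYP-D3(BJ)/def2-SVP, in electronic energy in the gas phase, raises the barrier, counted from the separated molecules, by 3.4 kcal/mol.

The final level differs from the optimisation's in both functional and basis set, and it gives a 21.8 kcal/mol barrier in electronic energy above the separated molecules at ωB97X-D/def2-TZVP//B3LYP-D3(BJ)/def2-SVP in the gas phase and a reaction energy of -55.2 kcal/mol in electronic energy between the separate, relaxed molecules of the two sides at ωB97X-D/def2-TZVP//B3LYP-D3(BJ)/def2-SVP in the gas phase. One shift remains to be read. Going from B3LYP-D3(BJ)/def2-SVP to ωB97X-D/def2-TZVP//B3LYP-D3(BJ)/def2-SVP, in electronic energy in the gas phase, raises the barrier, counted from the separated molecules, by 10.7 kcal/mol.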